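`Br[C:4]#[N+:5][O-:1].C[C:9](C)=[N:3]CC#N`

Bonds to make: C4-N3 and O1-C9, read off `Br[C:4]#[N+:5][O-:1].C[C:9](C)=[N:3]CC#N>>C[C:9]1(C)[O:1][N:5]=[C:4](Br)[N:3]1CC#N`. As drawn, from left to right, this step is a 1,3-dipolar cycloaddition of a nitrile oxide to an imine. What gives way in the drawing is bond multiplicity: C4-N5 drops to a double bond, and N3-C9 drops to a single bond. The nitrile oxide `[O-:1][N+:5]#[C:4]Br` is a three-atom chain C4, N5, O1 with a bromine on C4. C4 is triply bonded to N5, N5 carries the formal plus charge, and O1 carries the formal minus charge. The imine `C[C:9](C)=[N:3]CC#N` has its double bond between C9 and N3. C9 carries two methyl groups and no hydrogen, and N3 carries a methylene group that ends in a cyano group. In the product `C[C:9]1(C)[O:1][N:5]=[C:4](Br)[N:3]1CC#N` the five-membered ring runs C9, O1, N5, C4, N3 and closes back on C9. C4 ends with the bromine, and C9 ends with four bonds to heavy atoms: two methyl carbons, O1 and N3. The product is drawn with all atoms neutral. A barrier is counted from the separated molecules; every barrier here is an electronic energy at B3LYP-D3(BJ)/def2-SVP; no structure was relaxed in a solvent model: each such model acts on the gas-phase geometries as they are. This step's barrier is 3.8 kcal/mol in the gas phase and 5.2 kcal/mol in a conductor-like polarizable continuum model of acetonitrile; the shift with the change of medium is +1.4 kcal/mol. Among the steps counted for the class, 73 in all, eight of ten shifts lie from +0.6 kcal/mol to +3.2 kcal/mol, around a median of +2.2 kcal/mol; this step is one of the counted; it lies within that span. For a further step that belongs to this class, the barrier in the gas phase plus 2.2 kcal/mol serves as the estimate of the one in the conductor-like model of acetonitrile, plus or minus 1.6 kcal/mol, the span's greatest distance from the median; the margin tells how well the one medium's barrier can stand in for the other's, nothing on the continuum model's accuracy; more than half of the median shift is margin here (1.6 kcal/mol of 2.2 kcal/mol): the direction carries to a further step, the size much less so. Carried out on this step, the rule gives 3.8 kcal/mol plus 2.2 kcal/mol, that is 6.0 kcal/mol; computed in the conductor-like model of acetonitrile, the barrier is 5.2 kcal/mol, and that leaves 0.8 kcal/mol, inside the margin; had nothing been added, 1.4 kcal/mol would lie between the two.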